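What sits on the reacting atoms? In `CC[C:9]#[N+:2][CH2-:3]` the three-atom unit runs from C9 through N2 to C3. C9 bears an ethyl group, N2 carries the formal positive charge, and C3 is a methylene end with the formal negative charge. In `CC(=O)[C:4]#[CH:5]` the triple bond joins C4, which bears an acetyl group, to C5, which bears only hydrogen. The product `CC[C:9]1=[N:2][CH2:3][CH:5]=[C:4]1C(C)=O` is a five-membered ring.

Which bonds must change? C9-C4 forms and C3-C5 forms. C4-C5 and C9-N2 each drop to a double bond.

How high would one place the barrier from the structures alone? The forecaster reasoned that the occupied frontier orbital of the ylide lies high and that the vacant orbital of the ketone-conjugated alkyne lies low. It reasoned that the ethyl group on C9 pushes the ylide orbital up further, and that the unsubstituted C5 would be easy to approach. A narrow orbital gap should then mean an easy climb.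

What would the reaction energy be? The forecaster argued that two weak pi bonds are traded for two carbon-carbon sigma bonds, and that the product keeps a conjugated chain through the ring to the ketone. It expected a strongly negative value.

A convention is needed before any energy: barriers are counted from the separated molecules; unless something else is named they are given in electronic energy, in the gas phase, at ωB97M-V/def2-TZVP//B3LYP-D3(BJ)/def2-SVP. For this saddle point the calculation finds a barrier in electronic energy above the separated molecules at ωB97M-V/def2-TZVP//B3LYP-D3(BJ)/def2-SVP in the gas phase that comes to 0.1 kcal/mol. On the height of the climb, the blind forecast of 6.0 kcal/mol for the barrier in electronic energy above the separated molecules at ωB97M-V/def2-TZVP//B3LYP-D3(BJ)/def2-SVP in the gas phase lies 5.9 kcal/mol over the calculated value.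

Across the two sides, the computed structures yield a reaction energy of -101.3 kcal/mol in electronic energy between the separate, relaxed molecules of the two sides at ωB97M-V/def2-TZVP//B3LYP-D3(BJ)/def2-SVP in the gas phase. The blind forecast of -68.0 kcal/mol for the reaction energy in electronic energy between the separate, relaxed molecules of the two sides at ωB97M-V/def2-TZVP//B3LYP-D3(BJ)/def2-SVP in the gas phase lies 33.3 kcal/mol over the calculated value.

What do other levels give on the same geometries? Keeping the structures of the saddle point and of the minima on both sides as B3LYP-D3(BJ)/def2-SVP gave them, the barrier in electronic energy above the separated molecules in the gas phase is -3.2 kcal/mol at B3LYP-D3(BJ)/def2-SVP, 2.0 kcal/mol at B3LYP/6-31G(d), -2.1 kcal/mol at M06-2X/6-31G(d), 0.1 kcal/mol at ωB97X-D/6-311+G(d,p) and 0.1 kcal/mol at ωB97M-V/def2-TZVP. Among the shifts, set against B3LYP-D3(BJ)/def2-SVP, B3LYP/6-31G(d)//B3LYP-D3(BJ)/def2-SVP raises the barrier, counted from the separated molecules, by 5.2 kcal/mol, both in electronic energy in the gas phase. Next, set against B3LYP-D3(BJ)/def2-SVP, M06-2X/6-31G(d)//B3LYP-D3(BJ)/def2-SVP raises the barrier, counted from the separated molecules, by 1.1 kcal/mol, both in electronic energy in the gas phase. Then, set against B3LYP-D3(BJ)/def2-SVP, ωB97X-D/6-311+G(d,p)//B3LYP-D3(BJ)/def2-SVP raises the barrier, counted from the separated molecules, by 3.3 kcal/mol, both in electronic energy in the gas phase.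

What does a continuum solvent do to the number? For acetonitrile, going from the gas phase to a conductor-like polarizable continuum model of acetonitrile at B3LYP-D3(BJ)/def2-SVP, in electronic energy, moves the barrier, counted from the separated molecules, by 0.3 kcal/mol, which counts as about the same. With the other model of it, going from the gas phase to the SMD (solvation model based on density) continuum model of acetonitrile at B3LYP-D3(BJ)/def2-SVP, in electronic energy, moves the barrier, counted from the separated molecules, by 1.0 kcal/mol, which counts as about the same. For toluene, going from the gas phase to a conductor-like polarizable continuum model of toluene at B3LYP-D3(BJ)/def2-SVP, in electronic energy, moves the barrier, counted from the separated molecules, by 0.2 kcal/mol, which counts as about the same. Finally, going from the gas phase to the SMD (solvation model based on density) continuum model of toluene at B3LYP-D3(BJ)/def2-SVP, in electronic energy, raises the barrier, counted from the separated molecules, by 1.1 kcal/mol.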